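On seeing `CCC(=O)/[C:6]([CH3:4])=[CH:1]/[C:3](C)=[N:7]/C>>CCC(=O)[C:6](=[CH2:4])/[CH:1]=[C:3](/C)[NH:7]C` the forecaster reasoned that the double-bond geometry would already hold the methyl group and the nitrogen lone pair facing each other. The forecaster expected no twisting penalty beyond flattening the chain.

The step drawn here, read from left to right, is a [1,5] sigmatropic shift of hydrogen from a methyl group, cis to the imine carbon and facing the lone pair of nitrogen, to the nitrogen of a 1-azadiene, giving a dienamine.

The chain runs from the methyl carbon C4 through C6, C1 and C3 to the imine nitrogen N7. C6 also carries the ketone, C3 carries a methyl group, and N7 carries another. Reading the two sides of the drawing, the H4-C4 bond breaks and the H4-N7 bond forms. C4-C6 rises to a double bond and C6-C1 drops to a single bond. C1-C3 rises to a double bond and C3-N7 drops to a single bond.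

The forecaster reasoned that the shift should still be demanding because a strong carbon-hydrogen bond would have to stretch while the chain gave up part of its conjugation. The forecaster thought the imine nitrogen should lower that cost, since its lone pair and electronegativity would stabilize a hydrogen in transit. The ketone on C6 should help too, the forecaster thought, in the mistaken belief that it would delocalize negative character at the carbon end; resonance spreads such charge from C4 to C1 and N7, not to C6 or its ketone. The forecaster expected the product to lie close in energy to the reactant, so the transition state should lean toward neither end. It concluded that the transition state should be central with the hydrogen roughly midway. It guessed a value for the barrier and a length for each of H4-C4 and H4-N7.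

Now to the calculation. The setting, unless another is named: electronic energy, PBE0-D3(BJ)/def2-TZVP//B3LYP-D3(BJ)/def2-SVP, the gas phase, with a barrier measured from the minimum at the reactant end of the path. The calculation gives a barrier of 23.4 kcal/mol at PBE0-D3(BJ)/def2-TZVP//B3LYP-D3(BJ)/def2-SVP in the gas phase, in electronic energy, above the minimum at the reactant end of the path. The blind forecast of 31.0 kcal/mol for the barrier in electronic energy above the minimum at the reactant end of the path at PBE0-D3(BJ)/def2-TZVP//B3LYP-D3(BJ)/def2-SVP in the gas phase came out 7.6 kcal/mol too high. Over the step as a whole comes a 2.0 kcal/mol reaction energy at PBE0-D3(BJ)/def2-TZVP//B3LYP-D3(BJ)/def2-SVP in the gas phase, in electronic energy, between the minima at the two ends of the path.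

Next, the moving hydrogen. On the carbon side the optimised structures have H4-C4 at 1.10 Å at the reactant end of the path and H4-C4 at 1.38 Å at the transition state. The forecast of 1.40 Å for H4-C4 came out 0.02 Å too long, which counts as a hit. On the nitrogen side the computed saddle point has H4-N7 at 1.32 Å. The forecast of 1.30 Å for H4-N7 came out 0.02 Å too short, which counts as a hit. The path finishes with H4-N7 at 1.02 Å at the product end of the path.

For the electrons, by bond order is meant the Wiberg bond order in the IAO basis, by charge the IAO charge, at B3LYP-D3(BJ)/def2-SVP. The two bonds to the moving hydrogen show an H4-N7 bond order of 0.44 at the transition state and an H4-C4 bond order of 0.45. Along the chain come a C4-C6 bond order of 1.31 and a C1-C3 bond order of 1.29. The other two chain bonds show a C6-C1 bond order of 1.45 and a C3-N7 bond order of 1.51. The moving atom itself has H4 with a charge of 0.15 e at the reactant end of the path and H4 with a charge of 0.21 e at the transition state. The methyl carbon has C4 with a charge of -0.40 e at the reactant end of the path and C4 with a charge of -0.44 e at the transition state. The nitrogen has N7 with a charge of -0.28 e at the reactant end of the path and N7 with a charge of -0.26 e at the transition state.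

How far has the transfer come at the top of the climb? H4-N7 stands at 49% of its change in bond order, and H4-C4 stands at 53% of its change in bond order. The two forming and breaking bonds have made 51% of their change in bond order on average. At the transition state, H4-C4 and H4-N7 are about equally far along. The path has a single stage. The blind forecast that the transition state would be central holds: the transition state is central.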